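What changes in this step, `CC(=O)c1ccc([CH2:5][S:6][S@@:2](C)=[O:4])cc1>>CC(=O)c1ccc([CH:5]=[S:6])cc1.C[S:2][OH:4]`, and what can its barrier tell me about a next step of its class?

Take the bonds to be made and broken, by their labels: H5-O4 forms, while H5-C5 and S6-S2 break. The step drawn here, read from left to right, is a syn elimination of a thiosulfinate over five centres, giving a thiocarbonyl compound and a sulfenic acid.

Now the molecules. The reactant is a thiosulfinate whose benzene ring carries an acetyl group para to a methylene carbon, C5. C5 bears two hydrogens, of which H5 is the one that leaves, and it is bonded to S6. S6 has two single bonds, one to C5 and one to S2. S2 carries a methyl group, S6 and O4, with O4 drawn doubly bonded to it, and S2 is drawn with a defined configuration. At the saddle point H5, C5, S6, S2 and O4 form a ring of five atoms. Two molecules come out. In the thiocarbonyl compound, C5-S6 rises to a double bond, and C5 now bears the aryl ring and one hydrogen. In the sulfenic acid, S2-O4 drops to a single bond, and O4 now bears the former H5.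

Electronic energies in the gas phase, barriers from the reactant at its lowest located minimum; both levels on geometries from B3LYP-D3(BJ)/def2-SVP.

This step's barrier is 23.4 kcal/mol at M06-2X/def2-TZVP and 25.4 kcal/mol at ωB97M-V/def2-TZVP: it moves by +2.0 kcal/mol.

The moves of 96 steps computed alike in its class have the median +2.1 kcal/mol; eight of ten are found in the span from +1.8 kcal/mol to +2.2 kcal/mol: this step lies inside that span.

What carries over to a next step computed alike is the barrier at M06-2X/def2-TZVP plus the class's median, with an allowance of 0.3 kcal/mol, as an estimate of the barrier at ωB97M-V/def2-TZVP: no fewer than eight of ten counted steps lay within the allowance.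

Left as they are, this step's two barriers are 2.0 kcal/mol apart; the sum with the median, 25.5 kcal/mol, is 0.1 kcal/mol off, within the allowance.

This step belongs to the 96 steps counted.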